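`CC[C:5]#[N+:7][N-:1]C.COC[N:2]=[CH2:8]`

Five atoms form the ring in which the bonds change at the transition state: C5, N7, N1, C8 and N2. The reaction as drawn runs `CC[C:5]#[N+:7][N-:1]C.COC[N:2]=[CH2:8]>>CC[C:5]1=[N:7][N:1](C)[CH2:8][N:2]1COC`. The step drawn here, read from left to right, is a 1,3-dipolar cycloaddition of a nitrile imine to an imine. In the nitrile imine, C5 carries an ethyl group and is joined by a triple bond to N7, which bears the positive formal charge; N1 bears the negative formal charge and a methyl group. In the imine, N2 carries a methoxymethyl group and is joined by a double bond to the methylene end C8. Two bonds form: C5-N2 and N1-C8. N2-C8 drops to a single bond, and C5-N7 drops from a triple to a double bond.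

How high does the saddle point of this step stand above the two molecules? What number does each kind of energy give for that one saddle point? And how does the reference state of a free energy enter?

To put numbers on these questions, barriers are counted from the separated molecules; unless something else is named they are given in electronic energy, in the gas phase, at ωB97M-V/def2-TZVP//B3LYP-D3(BJ)/def2-SVP. The calculation gives a barrier of 2.5 kcal/mol in electronic energy above the separated molecules at ωB97M-V/def2-TZVP//B3LYP-D3(BJ)/def2-SVP in the gas phase. The saddle point stays the same through all that comes next; the kind of energy is what changes. Zero-point energy is the next term, and with it the step has a barrier of 3.9 kcal/mol in electronic energy with zero-point energy above the separated molecules at ωB97M-V/def2-TZVP//B3LYP-D3(BJ)/def2-SVP in the gas phase. Going from electronic energy to electronic energy with zero-point energy at B3LYP-D3(BJ)/def2-SVP in the gas phase raises the barrier, counted from the separated molecules, by 1.4 kcal/mol. Enthalpy is the next kind, and the step shows a barrier of 3.2 kcal/mol in enthalpy above the separated molecules at ωB97M-V/def2-TZVP//B3LYP-D3(BJ)/def2-SVP in the gas phase. Going from electronic energy to enthalpy at B3LYP-D3(BJ)/def2-SVP in the gas phase moves the barrier, counted from the separated molecules, by 0.7 kcal/mol, which counts as about the same.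

Free energy comes next, and the step has a barrier of 16.9 kcal/mol in free energy (harmonic, 1 atm) above the separated molecules at ωB97M-V/def2-TZVP//B3LYP-D3(BJ)/def2-SVP in the gas phase. Going from electronic energy to free energy (harmonic, 1 atm) at B3LYP-D3(BJ)/def2-SVP in the gas phase raises the barrier, counted from the separated molecules, by 14.4 kcal/mol. The treatment of low modes is the next choice, and it brings a barrier of 17.3 kcal/mol in free energy (low modes after Grimme, 1 atm) above the separated molecules at ωB97M-V/def2-TZVP//B3LYP-D3(BJ)/def2-SVP in the gas phase. Going from electronic energy to free energy (low modes after Grimme, 1 atm) at B3LYP-D3(BJ)/def2-SVP in the gas phase raises the barrier, counted from the separated molecules, by 14.8 kcal/mol.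

The standard state of a free energy for dissolved species is the reference concentration of each species to which that free energy refers. On the molar standard state, the step has a barrier of 15.0 kcal/mol in free energy (harmonic, 1 M) above the separated molecules at ωB97M-V/def2-TZVP//B3LYP-D3(BJ)/def2-SVP in the gas phase. Going from electronic energy to free energy (harmonic, 1 M) at B3LYP-D3(BJ)/def2-SVP in the gas phase raises the barrier, counted from the separated molecules, by 12.5 kcal/mol. The low-mode treatment on that same standard state brings a barrier of 15.4 kcal/mol in free energy (low modes after Grimme, 1 M) above the separated molecules at ωB97M-V/def2-TZVP//B3LYP-D3(BJ)/def2-SVP in the gas phase. Going from electronic energy to free energy (low modes after Grimme, 1 M) at B3LYP-D3(BJ)/def2-SVP in the gas phase raises the barrier, counted from the separated molecules, by 12.9 kcal/mol.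

Where does the step lead? The ring closure has a reaction energy in electronic energy between the minima at the two ends of the path at B3LYP-D3(BJ)/def2-SVP in the gas phase that comes to -55.4 kcal/mol. The step has a reaction energy in electronic energy between the minima at the two ends of the path at ωB97M-V/def2-TZVP//B3LYP-D3(BJ)/def2-SVP in the gas phase that comes to -61.4 kcal/mol.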